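`C[C:1]#[N+:9][CH2-:5].C[C:7](Oc1ccccc1)=[CH2:8]`

Look for C1-C7 and C5-C8, the two bonds you have to make, in this reaction: `C[C:1]#[N+:9][CH2-:5].C[C:7](Oc1ccccc1)=[CH2:8]>>C[C:1]1=[N:9][CH2:5][CH2:8][C@:7]1(C)Oc1ccccc1`. The step drawn here, read from left to right, is a 1,3-dipolar cycloaddition of a nitrile ylide to an alkene. What is each molecule on the left? The nitrile ylide `[CH2-:5][N+:9]#[C:1]C` has a three-atom chain with a methyl group on C1: C1 is triple-bonded to N9, which bears the formal plus charge, and N9 is singly bonded to C5, a methylene carbon that bears the formal minus charge. The alkene `[CH2:8]=[C:7](C)Oc1ccccc1` has its double bond at C7-C8. C7 carries a methyl group and a phenoxy group, and C8 is a bare methylene end. And the right side? The product `C[C:1]1=[N:9][CH2:5][CH2:8][C@:7]1(C)Oc1ccccc1` is a five-membered ring of C1, N9, C5, C8 and C7. C1-C7 joins the methyl-bearing end of the ylide to the carbon with the phenoxy group, and C5-C8 joins the two methylene carbons. What is gone? C7-C8 drops to a single bond, the carbon-nitrogen triple bond of the ylide appears as a double bond in the ring, and both formal charges have vanished. What does C7 carry in the product? You find its methyl and phenoxy groups beside its two ring neighbours, and the drawing gives this carbon a defined configuration. All energies are electronic energies in the gas phase; reaction energies are differences between the separate, relaxed molecules of the two sides; both levels are run on one set of geometries, from B3LYP-D3(BJ)/def2-SVP. The reaction energy of this step is -71.0 kcal/mol at M06-2X/def2-TZVP, -74.8 kcal/mol at ωB97M-V/def2-TZVP; that is a shift of -3.8 kcal/mol. Over 262 counted steps of this class, shifts run from -4.3 kcal/mol to -3.4 kcal/mol in eight cases of ten, with a median of -3.8 kcal/mol; among those counted, this step lies inside that span. As to a further step of the class, take 3.8 kcal/mol off its reaction energy at M06-2X/def2-TZVP to estimate the one at ωB97M-V/def2-TZVP, allowing 0.5 kcal/mol (how far that span reaches from its median); what the margin covers is the shift's spread among the counted steps, not the error of either level. Worked on this step, -71.0 kcal/mol less 3.8 kcal/mol makes -74.8 kcal/mol: the value at ωB97M-V/def2-TZVP, to the tenth.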